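`CCC=[C:9]=[O:3].C[C:1](F)=[C:5]=O`

Which of the bonds C1-C9, C5-O3, C1-C5 and C9-O3 are made, and which are broken, in `CCC=[C:9]=[O:3].C[C:1](F)=[C:5]=O>>CC/C=[C:9]1\[O:3][C:5](=O)[C@@:1]1(C)F`? As drawn, from left to right, this step is a [2+2] cycloaddition of two ketenes to a 4-alkylidene beta-lactone (the diketene type).

What are the two molecules? One, `CCC=[C:9]=[O:3]`, is a ketene with C9 as its central carbon. C9 carries a double bond to O3 and a double bond to an unlabelled carbon that bears one hydrogen and an ethyl group. The other, `C[C:1](F)=[C:5]=O`, is also a ketene. Its central carbon is C5, doubly bonded to C1 and to an unlabelled oxygen. C1 is the end carbon of this ketene, and it bears a methyl group and a fluorine atom and no hydrogen.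

Which atoms are joined? The end carbon C1 of one ketene is joined to the central carbon C9 of the other: C1-C9 forms, a new carbon-carbon bond. The oxygen O3 is joined to the central carbon C5: C5-O3 forms, a new carbon-oxygen bond.

What becomes of the double bonds at these atoms? C1-C5 drops to a single bond, and C9-O3 drops to a single bond. Both links stay in place, and no bond breaks as drawn. The double bond from C9 to the carbon with the ethyl group and the double bond from C5 to the unlabelled oxygen are both still drawn in the product.

What is new in the product? `CC/C=[C:9]1\[O:3][C:5](=O)[C@@:1]1(C)F` holds a four-membered ring of C1, C9, O3 and C5, with O3 as its ring oxygen. C1, now a ring carbon, is a stereocentre drawn with one configuration, and the double bond outside the ring at C9 is drawn with one geometry.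

Electronic energies in the gas phase, barriers from the separated molecules; both levels on geometries from B3LYP-D3(BJ)/def2-SVP.

+3.1 kcal/mol: by so much this step's barrier moves from B3LYP-D3(BJ)/def2-SVP, 10.9 kcal/mol, to B3LYP-D3(BJ)/def2-TZVP, 14.0 kcal/mol.

The class's own record, 266 steps computed alike: a median move of +2.5 kcal/mol, eight of ten from +1.2 kcal/mol to +3.4 kcal/mol: this step lies inside that span.

A next step of this class computed alike: its barrier at B3LYP-D3(BJ)/def2-SVP plus the class's median, give or take 1.3 kcal/mol, is what to expect at B3LYP-D3(BJ)/def2-TZVP: it held in eight of ten or more of these steps.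

For this step the sum is 13.4 kcal/mol and the barrier at B3LYP-D3(BJ)/def2-TZVP 14.0 kcal/mol: 0.6 kcal/mol apart, within the allowance.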